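Before any energy is trusted, it pays to ask what the two paths have in common. Both begin from one molecule, `C[c:9]1o[n:4][c:2](N)[c:1]1C`, a five-membered ring that holds one oxygen and one nitrogen side by side. C9 carries a methyl group and is bonded to the ring oxygen. N4 is bonded to that same oxygen on its other side. C2 carries the amino group, and C1 carries the second methyl group.

What must happen to this ring? The whole change on path 1 is written as `C[c:9]1o[n:4][c:2](N)[c:1]1C>>C[C:9]12O[N:4]1[C:2](N)=[C:1]2C`. A new bond, C9-N4, forms across the ring. C9, N4 and the oxygen between them then make a ring of three atoms, and C9, N4, C2 and C1 make a ring of four atoms, so the product is bicyclic. The drawn structures show three shifts beside the ring closure. C9-C1 drops to a single bond, and so does C2-N4. C2-C1 rises to a double bond. At the saddle point on either path, the reacting atoms C9 and N4 form a ring of three atoms with the spectator oxygen, while the changing bonds make the ring of four.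

Is there, then, a fork? The list of changing bonds is the same on both sides. Path 1 ends at `C[C:1]1=[C:2](N)[N:4]2O[C:9]12C`, drawn with no configuration given at C9. Path 2 ends at `C[C:1]1=[C:2](N)[N:4]2O[C@:9]12C`, drawn with a definite configuration at C9. Despite that one mark in the product, the two paths are one and the same reaction, which gives both enantiomers. Any gap between the numbers of the two paths comes only from the shapes of the structures computed, not from the hand or stereo mark drawn.

That leaves several things open. How high is each climb? Does one computed structure of the product lie above the other? Do the two saddle points differ in how far the ring closure has come, or in how charge is spread over C9 and N4?

The first need is a convention for the energies: what follows is electronic energy at ωB97M-V/def2-TZVP on geometries from B3LYP-D3(BJ)/def2-SVP in the gas phase wherever nothing else is named, with each barrier counted from the minimum at the reactant end of the path. With that settled, the calculation gives the heights side by side: the barrier in electronic energy above the minimum at the reactant end of the path at ωB97M-V/def2-TZVP//B3LYP-D3(BJ)/def2-SVP in the gas phase on path 1, 88.7 kcal/mol, and that on path 2, 88.7 kcal/mol, are about the same. A sceptic asks next for the gap itself, and here the barrier in electronic energy above the minimum at the reactant end of the path at ωB97M-V/def2-TZVP//B3LYP-D3(BJ)/def2-SVP in the gas phase of path 2 and that of path 1 lie 0.0 kcal/mol apart, which counts as about the same.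

What about the far ends of the two paths? According to the calculation, the reaction energy in electronic energy between the minima at the two ends of the path at ωB97M-V/def2-TZVP//B3LYP-D3(BJ)/def2-SVP in the gas phase on path 1, 65.3 kcal/mol, and that on path 2, 65.3 kcal/mol, are about the same.

Now the saddle points themselves. A word on terms comes before any look at bonds and charges: by bond order is meant the Wiberg bond order in the IAO basis, by charge the IAO charge, at B3LYP-D3(BJ)/def2-SVP. As to where each saddle point stands along its path, the transition state is early in both paths. On the closing bond and its two atoms, the calculation finds that the two paths are about the same in the share of its change in bond order that C9-N4 has made, the charge on C9 and the charge on N4, all at the transition state.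

Does the picture hang on the level used for the energies? At the level of the geometries, path 1 shows a barrier of 91.6 kcal/mol in electronic energy above the minimum at the reactant end of the path at B3LYP-D3(BJ)/def2-SVP in the gas phase on path 1. Path 2 shows a barrier of 91.6 kcal/mol in electronic energy above the minimum at the reactant end of the path at B3LYP-D3(BJ)/def2-SVP in the gas phase on path 2.

Which of the two is to be named? By the calculation, path 1 and path 2 lie too close to tell apart, and as they are the same reaction, there is no winner to name.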